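In the azide `C=C[N:6]=[N+:5]=[N-:9]` a vinyl group sits on N6, and N5 links N6 to the terminal N9. In the alkyne `[CH:7]#[C:1]CCCC` a butyl chain sits on C1, while C7 carries a hydrogen. The reaction as drawn is `C=C[N:6]=[N+:5]=[N-:9].CCCC[C:1]#[CH:7]>>C=C[n:6]1[n:5][n:9][c:1](CCCC)[cH:7]1`. N6-C7 and N9-C1 are the two new bonds, so a ring closes through N5, with the vinyl group on N6 and the butyl chain on C1. The step drawn here, read from left to right, is a 1,3-dipolar cycloaddition of an azide to an alkyne.

The forecaster reasoned that neither partner was strongly activated. The butyl chain was thought to be a weak donor, and the vinyl group was thought to stiffen the azide against bending. The forecaster expected the distortion of the linear azide and the bending of the alkyne to cost the most. The forecaster concluded that the barrier would lie in the range for unactivated partners. For the whole step, the forecaster reasoned that two pi bonds would be traded for two new bonds. The new ring should add stabilisation beyond that simple bond count, and a strongly downhill step was expected.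

In what follows, unless something else is named, barriers are counted from the separated molecules and given in electronic energy, in the gas phase, at ωB97M-V/def2-TZVP//B3LYP-D3(BJ)/def2-SVP. The calculation arrives at a 20.9 kcal/mol barrier at ωB97M-V/def2-TZVP//B3LYP-D3(BJ)/def2-SVP in the gas phase, in electronic energy, above the separated molecules. For the height of this climb, the blind forecast of 24.0 kcal/mol for the barrier in electronic energy above the separated molecules at ωB97M-V/def2-TZVP//B3LYP-D3(BJ)/def2-SVP in the gas phase came out 3.1 kcal/mol too high.

That count begins at the separated molecules. The two partners also form a complex at the reactant end of the path, and from that minimum the climb comes to a 24.7 kcal/mol barrier at ωB97M-V/def2-TZVP//B3LYP-D3(BJ)/def2-SVP in the gas phase, in electronic energy, above the complex of the two partners. The gap between the two zeros can also be read at the level that supplied the geometries. Counted from the complex of the two partners the barrier in electronic energy at B3LYP-D3(BJ)/def2-SVP in the gas phase is 5.3 kcal/mol higher than counted from the separated molecules. The depth of the complex is no sharp number here: in a double-zeta basis close partners borrow each other's basis functions, and that lowers both the complex and the transition state by a few kcal/mol against the separated molecules.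

The geometries now stay fixed while the method of the energy evaluation changes. The barrier in electronic energy above the separated molecules in the gas phase, always with the saddle point and the minima on both sides as optimised at B3LYP-D3(BJ)/def2-SVP, comes to 14.6 kcal/mol at B3LYP-D3(BJ)/def2-SVP, 13.6 kcal/mol at B3LYP-D3(BJ)/6-31G(d), 17.5 kcal/mol at PBE0-D3(BJ)/def2-TZVP, 22.8 kcal/mol at ωB97X-D/def2-TZVP and 20.9 kcal/mol at ωB97M-V/def2-TZVP. The shift can also be stated level by level. Going from B3LYP-D3(BJ)/def2-SVP to PBE0-D3(BJ)/def2-TZVP//B3LYP-D3(BJ)/def2-SVP, in electronic energy in the gas phase, raises the barrier, counted from the separated molecules, by 2.9 kcal/mol. In the same way, going from B3LYP-D3(BJ)/def2-SVP to ωB97X-D/def2-TZVP//B3LYP-D3(BJ)/def2-SVP, in electronic energy in the gas phase, raises the barrier, counted from the separated molecules, by 8.2 kcal/mol.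

What remains is where the step leads. The step has a reaction energy of -67.2 kcal/mol at ωB97M-V/def2-TZVP//B3LYP-D3(BJ)/def2-SVP in the gas phase, in electronic energy, between the minima at the two ends of the path. The same path also carries a reaction energy of -65.9 kcal/mol at B3LYP-D3(BJ)/def2-SVP in the gas phase, in electronic energy, between the minima at the two ends of the path. The two sides show a reaction energy of -72.0 kcal/mol at ωB97M-V/def2-TZVP//B3LYP-D3(BJ)/def2-SVP in the gas phase, in electronic energy, between the separate, relaxed molecules of the two sides. The blind forecast of -61.0 kcal/mol for the reaction energy in electronic energy between the separate, relaxed molecules of the two sides at ωB97M-V/def2-TZVP//B3LYP-D3(BJ)/def2-SVP in the gas phase came out 11.0 kcal/mol too high.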